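In `Brc1ccc([C@@H:7]([CH3:5])[O:3][CH:6]=[O:8])cc1>>Brc1ccc([CH:7]=[CH2:5])cc1.[O:3]=[CH:6][OH:8]`, C7 bears a bromophenyl ring with the bromine para to it, one hydrogen, the methyl carbon C5 and the ester oxygen O3. C5 carries three hydrogens, H5 among them, and C6 carries one hydrogen beside its two oxygens, O3 and the carbonyl oxygen O8.

The step drawn here, read from left to right, is an ester pyrolysis (syn elimination of an acid from a carboxylic or carbonic ester).

Which molecules stand on each side? The left side has one, the formate ester `C[C@@H](OC=O)c1ccc(Br)cc1`. The right side has two: the alkene `C=Cc1ccc(Br)cc1`, para-bromostyrene, and formic acid, `O=CO`.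

Which bonds are new, and which are gone? H5-O8 forms, with H5 passing from C5 to the carbonyl oxygen. H5-C5 breaks. C7-O3 breaks, and this parts the molecule into the two products: C5 and C7 belong to the alkene, while O3, C6 and O8 make up the acid.

What becomes of the bonds between these atoms? C5-C7 rises to a double bond, the vinyl group of the alkene. O3-C6 rises to a double bond, the carbonyl group of formic acid. C6-O8 drops to a single bond, with O8 now the hydroxyl oxygen bearing the former H5.

Reaction energies are differences between the separate, relaxed molecules of the two sides; both levels are run on one set of geometries, from B3LYP-D3(BJ)/def2-SVP; the energies are electronic, in the gas phase.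

The reaction energy of this step is 14.7 kcal/mol at B3LYP/def2-SVP, 19.1 kcal/mol at B3LYP-D3(BJ)/def2-SVP: the reaction energy shifts by +4.4 kcal/mol.

In this class, with 220 steps counted, the median shift is +4.8 kcal/mol and eight of ten fall between +3.9 kcal/mol and +6.5 kcal/mol; this step, one of those counted, lies inside that span.

As to a further step of the class, the class's rule gives its reaction energy at B3LYP-D3(BJ)/def2-SVP as the one at B3LYP/def2-SVP plus 4.8 kcal/mol, give or take 1.7 kcal/mol (how far the span above reaches from its median); the margin tells how well the one level can stand in for the other in this class, not how accurate either is.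

For this step the rule yields 14.7 kcal/mol plus 4.8 kcal/mol, that is 19.5 kcal/mol; the value computed at B3LYP-D3(BJ)/def2-SVP is 19.1 kcal/mol, a gap of 0.4 kcal/mol, inside the margin.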